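Start with what sits on the reacting carbons. The diene `[CH2:2]=[CH:9]/[CH:4]=[CH:5]/Br` carries a bromine on C5, while its other terminus, C2, is a plain methylene end. The partner `O=C/[CH:7]=[CH:8]/C(F)(F)F` has an aldehyde group on C7 and a trifluoromethyl group on C8. In the product `O=C[C@@H:7]1[CH2:2][CH:9]=[CH:4][C@@H:5](Br)[C@H:8]1C(F)(F)F` a new bond C2-C7 forms and a new bond C5-C8 forms. C9-C4 rises to a double bond, while C2-C9, C4-C5 and C7-C8 drop to single bonds. Bromine and the trifluoromethyl group end up on neighbouring ring carbons.

The forecaster reasoned that the aldehyde and the trifluoromethyl group would make the alkene a readier partner than a plain one. It thought the bromine would neither help nor hurt much electronically, but that it would get in the way at C5. The forecaster argued that the diene should pay something for turning into the shape needed for ring closure. A barrier typical of such an assisted addition was expected. The forecaster expected a large release of energy because two pi bonds would be traded for two sigma bonds, and it thought the adjacent bromine and trifluoromethyl groups would take something away from that release.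

Before any energy, the convention: the level is ωB97M-V/def2-TZVP//B3LYP-D3(BJ)/def2-SVP in the gas phase and the energies are given in electronic energy, unless something else is named; a barrier is counted from the separated molecules. For this exo saddle point with its ring of six reacting atoms, the calculation finds a 16.9 kcal/mol barrier in electronic energy above the separated molecules at ωB97M-V/def2-TZVP//B3LYP-D3(BJ)/def2-SVP in the gas phase. The blind forecast of 22.5 kcal/mol for the barrier in electronic energy above the separated molecules at ωB97M-V/def2-TZVP//B3LYP-D3(BJ)/def2-SVP in the gas phase lies 5.6 kcal/mol over the calculated value. On the energy of the finished ring, the blind forecast of -33.0 kcal/mol for the reaction energy in electronic energy between the separate, relaxed molecules of the two sides at ωB97M-V/def2-TZVP//B3LYP-D3(BJ)/def2-SVP in the gas phase lies 14.4 kcal/mol over the calculated value.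

The same saddle point carries another number once the count starts from the two partners already sitting side by side, namely an 18.5 kcal/mol barrier in electronic energy above the complex of the two partners at ωB97M-V/def2-TZVP//B3LYP-D3(BJ)/def2-SVP in the gas phase. At the level of the geometry itself, counted from the complex of the two partners the barrier in electronic energy at B3LYP-D3(BJ)/def2-SVP in the gas phase is 4.4 kcal/mol higher than counted from the separated molecules. The depth of the complex is no sharp number here: in a double-zeta basis close partners borrow each other's basis functions, and that lowers both the complex and the transition state by a few kcal/mol against the separated molecules.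

Next comes the method, with the geometries untouched: with the saddle point and the minima on both sides kept as optimised at B3LYP-D3(BJ)/def2-SVP, the barrier in electronic energy above the separated molecules in the gas phase comes to 9.3 kcal/mol at B3LYP-D3(BJ)/def2-SVP, 9.0 kcal/mol at B3LYP-D3(BJ)/6-31G(d), 16.1 kcal/mol at M06-2X/def2-TZVP and 16.9 kcal/mol at ωB97M-V/def2-TZVP. For one of these changes of method, set against B3LYP-D3(BJ)/def2-SVP, M06-2X/def2-TZVP//B3LYP-D3(BJ)/def2-SVP raises the barrier, counted from the separated molecules, by 6.9 kcal/mol, both in electronic energy in the gas phase. Changing only the basis, set against B3LYP-D3(BJ)/def2-SVP, B3LYP-D3(BJ)/6-31G(d)//B3LYP-D3(BJ)/def2-SVP moves the barrier, counted from the separated molecules, by 0.3 kcal/mol, which counts as about the same, both in electronic energy in the gas phase.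

Solvent models come at the end. For the polar medium, going from the gas phase to the SMD (solvation model based on density) continuum model of acetonitrile at B3LYP-D3(BJ)/def2-SVP, in electronic energy, raises the barrier, counted from the separated molecules, by 1.1 kcal/mol. For the hydrocarbon medium, going from the gas phase to the SMD (solvation model based on density) continuum model of toluene at B3LYP-D3(BJ)/def2-SVP, in electronic energy, moves the barrier, counted from the separated molecules, by 1.0 kcal/mol, which counts as about the same.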